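Which bonds have to be made and broken in `C[O:3][C:8][CH2:9]c1ncco1>>C[O:3]/[CH:8]=[CH:9]\c1ncco1`? H9-C9 breaks and H9-C8 forms, so the hydrogen H9 moves from C9 to the neighbouring carbon C8, which carries the oxygen O3. C9-C8 rises to a double bond. C9 keeps the five-membered ring throughout.

The step drawn here, read from left to right, is a 1,2-shift of hydrogen in a singlet carbene.

How high is the climb to the saddle point? Before any height is quoted, a sceptic has to ask which height is meant: counted from where, in which kind of energy, and in what surroundings? The convention comes first: barriers are counted from the reactant at its lowest located minimum; unless something else is named they are given in electronic energy, in the gas phase, at ωB97M-V/def2-TZVP//B3LYP-D3(BJ)/def2-SVP. The calculation gives a barrier of 24.5 kcal/mol in electronic energy above the reactant at its lowest located minimum at ωB97M-V/def2-TZVP//B3LYP-D3(BJ)/def2-SVP in the gas phase.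

Is that the right number for a molecule that vibrates? Zero-point energy is the vibrational energy that a molecule retains even in its lowest quantum state. With that term in place, the saddle point carries a barrier of 22.4 kcal/mol in electronic energy with zero-point energy above the reactant at its lowest located minimum at ωB97M-V/def2-TZVP//B3LYP-D3(BJ)/def2-SVP in the gas phase.

What does enthalpy make of the step? The step shows a barrier of 22.2 kcal/mol in enthalpy above the reactant at its lowest located minimum at ωB97M-V/def2-TZVP//B3LYP-D3(BJ)/def2-SVP in the gas phase.

Free energy is the next thing to ask for, and the harmonic treatment brings a barrier of 22.8 kcal/mol in free energy (harmonic, 1 atm) above the reactant at its lowest located minimum at ωB97M-V/def2-TZVP//B3LYP-D3(BJ)/def2-SVP in the gas phase.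

Can the low modes be left as harmonic? With those modes handled differently, the step has a barrier of 22.5 kcal/mol in free energy (low modes after Grimme, 1 atm) above the reactant at its lowest located minimum at ωB97M-V/def2-TZVP//B3LYP-D3(BJ)/def2-SVP in the gas phase.

What does the standard state do? The harmonic treatment now comes with a barrier of 22.8 kcal/mol in free energy (harmonic, 1 M) above the reactant at its lowest located minimum at ωB97M-V/def2-TZVP//B3LYP-D3(BJ)/def2-SVP in the gas phase, and the low-mode treatment with a barrier of 22.5 kcal/mol in free energy (low modes after Grimme, 1 M) above the reactant at its lowest located minimum at ωB97M-V/def2-TZVP//B3LYP-D3(BJ)/def2-SVP in the gas phase.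

Does the height depend on the method that is applied to those structures? Here the geometries stay untouched: with the saddle point and the minima on both sides kept as optimised at B3LYP-D3(BJ)/def2-SVP, the barrier in electronic energy above the reactant at its lowest located minimum in the gas phase comes to 21.8 kcal/mol at B3LYP-D3(BJ)/def2-SVP, 24.3 kcal/mol at M06-2X/6-311+G(d,p), 21.5 kcal/mol at PBE0-D3(BJ)/def2-TZVP, 22.3 kcal/mol at ωB97X-D/def2-SVP and 24.5 kcal/mol at ωB97M-V/def2-TZVP.

Each method can then be held against the one that produced the geometry. The first comparison is this: going from B3LYP-D3(BJ)/def2-SVP to M06-2X/6-311+G(d,p)//B3LYP-D3(BJ)/def2-SVP, in electronic energy in the gas phase, raises the barrier, counted from the reactant at its lowest located minimum, by 2.5 kcal/mol. Next in line, going from B3LYP-D3(BJ)/def2-SVP to PBE0-D3(BJ)/def2-TZVP//B3LYP-D3(BJ)/def2-SVP, in electronic energy in the gas phase, moves the barrier, counted from the reactant at its lowest located minimum, by 0.3 kcal/mol, which counts as about the same. The third comparison stays on the smaller basis: going from B3LYP-D3(BJ)/def2-SVP to ωB97X-D/def2-SVP//B3LYP-D3(BJ)/def2-SVP, in electronic energy in the gas phase, moves the barrier, counted from the reactant at its lowest located minimum, by 0.5 kcal/mol, which counts as about the same.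

What happens once a continuum surrounds the molecule? Two models of one solvent come first: going from the gas phase to a conductor-like polarizable continuum model of acetonitrile at B3LYP-D3(BJ)/def2-SVP, in electronic energy, raises the barrier, counted from the reactant at its lowest located minimum, by 1.2 kcal/mol, and going from the gas phase to the SMD (solvation model based on density) continuum model of acetonitrile at B3LYP-D3(BJ)/def2-SVP, in electronic energy, moves the barrier, counted from the reactant at its lowest located minimum, by 0.7 kcal/mol, which counts as about the same. Two models of a second solvent complete the set: going from the gas phase to a conductor-like polarizable continuum model of toluene at B3LYP-D3(BJ)/def2-SVP, in electronic energy, moves the barrier, counted from the reactant at its lowest located minimum, by 0.7 kcal/mol, which counts as about the same, and going from the gas phase to the SMD (solvation model based on density) continuum model of toluene at B3LYP-D3(BJ)/def2-SVP, in electronic energy, moves the barrier, counted from the reactant at its lowest located minimum, by 0.1 kcal/mol, which counts as about the same.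

Where does the step lead?

The step shows a reaction energy of -54.7 kcal/mol in electronic energy between the minima at the two ends of the path at B3LYP-D3(BJ)/def2-SVP in the gas phase.

The path ends on a reaction energy of -48.6 kcal/mol in electronic energy between the minima at the two ends of the path at ωB97M-V/def2-TZVP//B3LYP-D3(BJ)/def2-SVP in the gas phase.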